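I start with the drawing, `N[C:7](=[O:1])[CH:2](N)[C:4](N)=O`. C2 is the middle carbon. It carries one hydrogen, an amino group and two amide carbons, C7 and C4. C7 has its own amino group and a double bond to O1. C4 is the other amide carbon, with its own amino group and its own oxygen.

Now the product, `N/[C:7]([O:1][C:4](N)=O)=[CH:2]/N`. C4 has left C2 and sits on O1. I commit to the bookkeeping. C4-O1 forms. C2-C4 breaks. C2-C7 rises to a double bond. C7-O1 drops to a single bond. The whole amide group on C4 moves from carbon to oxygen, and what stays is an alkene with an amino group on each carbon.

Which atoms must come together at the saddle point? C4, C2, C7 and O1. At the saddle point these reacting atoms form a ring of four atoms.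

How high is the barrier for such a shift? And what does the number become when other levels are applied to the same stationary points? I fix the convention before any energy: what follows is electronic energy at B3LYP-D3(BJ)/def2-SVP in the gas phase wherever nothing else is named, with each barrier counted from the minimum at the reactant end of the path. The geometries come from B3LYP-D3(BJ)/def2-SVP; every other level is a single point on them.

For the geometry's own level, the calculation finds a barrier in electronic energy above the minimum at the reactant end of the path at B3LYP-D3(BJ)/def2-SVP in the gas phase that comes to 72.8 kcal/mol. The two ends of the path are separated by a 23.2 kcal/mol reaction energy in electronic energy between the minima at the two ends of the path at B3LYP-D3(BJ)/def2-SVP in the gas phase.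

Next I take the level whose name lacks the dispersion term. Here I get a barrier in electronic energy above the minimum at the reactant end of the path at B3LYP/def2-SVP//B3LYP-D3(BJ)/def2-SVP in the gas phase that comes to 72.8 kcal/mol. As for the shift, in electronic energy in the gas phase, the change from B3LYP-D3(BJ)/def2-SVP to B3LYP/def2-SVP//B3LYP-D3(BJ)/def2-SVP moves the barrier, counted from the minimum at the reactant end of the path, by 0.1 kcal/mol, which counts as about the same. The product side comes with a 21.6 kcal/mol reaction energy in electronic energy between the minima at the two ends of the path at B3LYP/def2-SVP//B3LYP-D3(BJ)/def2-SVP in the gas phase.

Then the third level of the set. The single points yield a barrier in electronic energy above the minimum at the reactant end of the path at M06-2X/def2-TZVP//B3LYP-D3(BJ)/def2-SVP in the gas phase that comes to 74.5 kcal/mol. Between the minima there is a 20.8 kcal/mol reaction energy in electronic energy between the minima at the two ends of the path at M06-2X/def2-TZVP//B3LYP-D3(BJ)/def2-SVP in the gas phase. Against the geometry's own level, in electronic energy in the gas phase, the change from B3LYP-D3(BJ)/def2-SVP to M06-2X/def2-TZVP//B3LYP-D3(BJ)/def2-SVP raises the barrier, counted from the minimum at the reactant end of the path, by 1.8 kcal/mol.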